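Read this with me, and start from what you can see: `C[C:4](=[CH2:9])[C:6](F)=[CH2:1].Fc1c(F)c(F)c(C[CH:3]=[O:5])c(F)c1F>>C[C:4]1=[C:6](F)[CH2:1][O:5][C@@H:3](Cc2c(F)c(F)c(F)c(F)c2F)[CH2:9]1`. The diene `[CH2:9]=[C:4](C)[C:6](=[CH2:1])F` has a methyl group on C4 and a fluorine on C6, and its ends C1 and C9 bear hydrogens alone. The aldehyde `[O:5]=[CH:3]Cc1c(F)c(F)c(F)c(F)c1F` offers C3 and O5, and C3 bears a methylene group that carries a pentafluorophenyl ring. C9-C3 forms and C1-O5 forms, giving the ring of `CC1=C(F)CO[C@@H](Cc2c(F)c(F)c(F)c(F)c2F)C1`; count it and you find six atoms.

What differs in the second member? Swap the aldehyde for `[O:5]=[CH:3]CF`, where that methylene carbon carries a fluorine in place of the ring. The change sits next to C3, an atom that takes a new bond.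

What should that do? The forecaster reasoned that this fluorine would pull strongly on the carbonyl and make C3 more willing to take the bond from C9. The forecaster argued that the pull of the pentafluorophenyl ring would be weaker because it would pass through an extra carbon and spread over the ring, but was mistaken about the extra carbon: the ring sits directly on the methylene carbon, as that fluorine does, though the ring's own fluorines lie farther off. The forecaster concluded that the fluoro member would have the lower barrier and put a figure on the gap.

Unless something else is named, barriers are counted from the separated molecules and given in electronic energy, in the gas phase, at ωB97M-V/def2-TZVP//B3LYP-D3(BJ)/def2-SVP. The members are compared by their exo transition states, and the endo ones are left out. The blind forecast that the fluoro member would have the lower barrier holds: the barrier in electronic energy above the separated molecules at ωB97M-V/def2-TZVP//B3LYP-D3(BJ)/def2-SVP in the gas phase for the fluoro member, 25.6 kcal/mol, is lower than that for the pentafluorophenyl member, 28.7 kcal/mol. For the size of the gap, the blind forecast of 1.5 kcal/mol for the gap by which the fluoro member would lie below the other, both barriers taken in electronic energy above the separated molecules at ωB97M-V/def2-TZVP//B3LYP-D3(BJ)/def2-SVP in the gas phase, came out 1.6 kcal/mol too small, which counts as a hit. From member to member, the barrier in electronic energy above the separated molecules at ωB97M-V/def2-TZVP//B3LYP-D3(BJ)/def2-SVP in the gas phase of the pentafluorophenyl member lies 3.1 kcal/mol above that of the fluoro member.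

Now you look at the two transition states. The changed group stands beside C3. The next bond to ask about is C9-C3, and then C1-O5. The bond orders are of Wiberg's kind, in the IAO basis, at B3LYP-D3(BJ)/def2-SVP. The two members are about the same in the mean share of their change in bond order that the two forming bonds have made, the share of its change in bond order that C9-C3 has made and the share of its change in bond order that C1-O5 has made, all at the transition state. Within the fluoro member, at the transition state of the fluoro member, C1-O5 is less advanced than C9-C3.

How evenly do the two bonds change? In the optimised structures, the synchronicity at the transition state of the pentafluorophenyl member, 0.85, is larger than that at the transition state of the fluoro member, 0.77. And where on the path do you find each saddle point? The transition state is central in both members.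

Where does the step end? In the calculation, the reaction energy in electronic energy between the separate, relaxed molecules of the two sides at ωB97M-V/def2-TZVP//B3LYP-D3(BJ)/def2-SVP in the gas phase for the fluoro member, -29.1 kcal/mol, and that for the pentafluorophenyl member, -28.3 kcal/mol, are about the same.

Back to the barriers for a last look: the computed values show that the barrier in electronic energy above the separated molecules at B3LYP-D3(BJ)/def2-SVP in the gas phase for the pentafluorophenyl member, 22.4 kcal/mol, is higher than that for the fluoro member, 19.2 kcal/mol.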